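What do the two paths share? The same two starting molecules, `C[N-:1][N+:3]#[C:6]c1ccc(F)cc1` and `CCO[C:8]#[CH:9]`, and the same kind of product, a five-membered ring with two adjacent nitrogens. Read the labels with me. N1 carries the methyl group and a formal negative charge, N3 carries a formal positive charge, and C6 carries the fluorophenyl ring. Across the triple bond of the other molecule, C8 carries the ethoxy group and C9 carries its hydrogen. On either path two new bonds form, one at C6 and one at N1. C6-N3 and C8-C9, each drawn as a triple bond at the start, end up as bonds of the ring.

Where, then, is the fork? It lies in which carbon of the triple bond goes to which end of the chain. On the substituted carbon at carbon path, drawn as `C[N-:1][N+:3]#[C:6]c1ccc(F)cc1.CCO[C:8]#[CH:9]>>CCO[c:8]1[c:6](-c2ccc(F)cc2)[n:3][n:1](C)[cH:9]1`, C6-C8 forms and N1-C9 forms. The product is `CCOc1cn(C)nc1-c1ccc(F)cc1`, with the ethoxy group beside the fluorophenyl ring and the ring hydrogen beside the methylated nitrogen. On the substituted carbon at nitrogen path, drawn as `C[N-:1][N+:3]#[C:6]c1ccc(F)cc1.CCO[C:8]#[CH:9]>>CCO[c:8]1[n:1](C)[n:3][c:6](-c2ccc(F)cc2)[cH:9]1`, C6-C9 forms and N1-C8 forms. The product is `CCOc1cc(-c2ccc(F)cc2)nn1C`, with the ethoxy group now beside the methylated nitrogen.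

You have three questions to carry along. What do the two transition states look like? How high is each barrier? And what tells the two transition states apart?

Begin with the geometries. For the substituted carbon at carbon path, the optimised saddle point has lengths of 2.34 Å for C6-C8 and 2.48 Å for N1-C9 at the transition state of the substituted carbon at carbon path. Now turn to the other orientation, where the calculation finds lengths of 2.33 Å for C6-C9 and 2.56 Å for N1-C8 at the transition state of the substituted carbon at nitrogen path.

Next you need an energy scale. Unless something else is named, an energy here is an electronic energy at ωB97M-V/def2-TZVP on geometries from B3LYP-D3(BJ)/def2-SVP in the gas phase and a barrier is counted from the separated molecules. Put the two paths side by side, and from the substituted carbon at nitrogen path to the substituted carbon at carbon path the barrier in electronic energy above the separated molecules at ωB97M-V/def2-TZVP//B3LYP-D3(BJ)/def2-SVP in the gas phase goes down by 1.8 kcal/mol, from 8.7 kcal/mol to 6.9 kcal/mol. As the verdict on this pair, the substituted carbon at carbon path is favoured over the substituted carbon at nitrogen path, of the paths computed. What about the two products? The reaction energy in electronic energy between the separate, relaxed molecules of the two sides at ωB97M-V/def2-TZVP//B3LYP-D3(BJ)/def2-SVP in the gas phase on the substituted carbon at nitrogen path, -122.9 kcal/mol, is lower than that on the substituted carbon at carbon path, -117.9 kcal/mol. You can also read the barriers from the calculation that supplied the geometries: the barrier in electronic energy above the separated molecules at B3LYP-D3(BJ)/def2-SVP in the gas phase on the substituted carbon at nitrogen path, 3.8 kcal/mol, and that on the substituted carbon at carbon path, 3.2 kcal/mol, are about the same.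

Now go back to the transition states, and take one convention on board for what comes next: charges are IAO charges and bond orders are Wiberg bond orders in the IAO basis, at B3LYP-D3(BJ)/def2-SVP. How far along the reaction coordinate do the two saddle points lie? The transition state is early in both paths. Within the substituted carbon at carbon path, which of the two new bonds has come further? At the transition state of the substituted carbon at carbon path, C6-C8 and N1-C9 are about equally far along.

Then look at the charges, atom by atom. For the carbons of the former triple bond, the substituted carbon at carbon path has C8 with a charge of 0.12 e at the transition state of the substituted carbon at carbon path and C9 with a charge of -0.33 e. The substituted carbon at nitrogen path has C8 with a charge of 0.16 e at the transition state of the substituted carbon at nitrogen path and C9 with a charge of -0.34 e. Move along to C6, the carbon that carries the fluorophenyl ring: the charge on C6 at the transition state of the substituted carbon at nitrogen path, 0.06 e, is more positive than that at the transition state of the substituted carbon at carbon path, 0.00 e. Finally go to the other end of the chain, the nitrogen with the methyl group: the charge on N1 at the transition state of the substituted carbon at nitrogen path, -0.26 e, is more negative than that at the transition state of the substituted carbon at carbon path, -0.20 e.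

Does the charge on N1 go along with the barrier?

In this pair the lower barrier in electronic energy above the separated molecules at ωB97M-V/def2-TZVP//B3LYP-D3(BJ)/def2-SVP in the gas phase goes with the less negative charge on N1 at the transition state.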